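Frontier orbital energies are where this case begins, for the step `CCOC(=O)[C:5]#[N+:9][N-:7]C.FC(F)(F)[C:3]#[N:6]>>CCOC(=O)[c:5]1[n:9][n:7](C)[c:3](C(F)(F)F)[n:6]1`. Here partner A is `CCOC(=O)[C:5]#[N+:9][N-:7]C`, which bears C5, N7 and N9, and partner B is `[N:6]#[C:3]C(F)(F)F`, which bears C3 and N6. Partner A has the HOMO of partner A at -6.5 eV at B3LYP-D3(BJ)/def2-SVP and the LUMO of partner A at -1.2 eV at B3LYP-D3(BJ)/def2-SVP. Partner B has the HOMO of partner B at -10.7 eV at B3LYP-D3(BJ)/def2-SVP and the LUMO of partner B at -0.9 eV at B3LYP-D3(BJ)/def2-SVP. Pairing the filled orbital of one molecule with the empty orbital of the other offers two combinations, and the gap from the HOMO of partner B to the LUMO of partner A at B3LYP-D3(BJ)/def2-SVP, 9.5 eV, is larger than the gap from the HOMO of partner A to the LUMO of partner B at B3LYP-D3(BJ)/def2-SVP, 5.6 eV.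

The step drawn here, read from left to right, is a 1,3-dipolar cycloaddition of a nitrile imine to a cyano group.

The drawing supplies the rest of the starting point. C5 carries the ester group and is triply bonded to N9, which bears a formal positive charge. N9 is joined to N7, which bears a formal negative charge and the methyl group. In partner B, C3 carries the trifluoromethyl group and is triply bonded to N6. Two new bonds are required, C5-N6 and N7-C3, and the product contains a ring of five atoms. None of the drawn bonds has to break. The ester group therefore stands at one new bond and the trifluoromethyl group at the other. Do the two bonds grow at one pace, or does one come further than the other? Which partner gives up electrons on the way to the saddle point, and what does each pay to reach its shape there?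

By bond order is meant the Wiberg bond order in the IAO basis, by charge the IAO charge, at B3LYP-D3(BJ)/def2-SVP. The saddle point shows 2.29 Å for C5-N6 and 2.19 Å for N7-C3 at the transition state. The same two bonds then reach C5-N6 at 1.36 Å at the product end of the path and N7-C3 at 1.36 Å. Returning to the saddle point, the calculation assigns C5-N6 with a bond order of 0.20 at the transition state and N7-C3 with a bond order of 0.23. How far does that carry each bond? C5-N6 has covered 15% of the way to its product bond order, and N7-C3 has covered 17% of the way to its product bond order. At the transition state, N7-C3 and C5-N6 are about equally far along, and the saddle point is early. Along the path N7-C3 and C5-N6 change together, and along the path the bonds change in one stage. Among the bonds already present, the same structure has N9-N7 with a bond order of 1.48 at the transition state, C5-N9 with a bond order of 2.05 and N6-C3 with a bond order of 2.65.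

The direction of electron flow comes from the charges: partner A has given up 0.13 e of charge at the transition state, and partner B has taken up 0.13 e of charge at the transition state.

The question of cost brings in the energies, and the level is M06-2X/def2-TZVP//B3LYP-D3(BJ)/def2-SVP in the gas phase, the energies are given in electronic energy and a barrier is counted from the separated molecules, unless something else is named. Reshaping the two molecules has its price: the electronic distortion energy of partner A at B3LYP-D3(BJ)/def2-SVP in the gas phase, 11.6 kcal/mol, is larger than that of partner B, 4.3 kcal/mol. Next comes an electronic interaction energy of -15.9 kcal/mol between the two distorted partners at the transition state at B3LYP-D3(BJ)/def2-SVP in the gas phase.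

How high is the climb overall? The calculation gives a barrier that comes to 6.3 kcal/mol above the separated molecules, in electronic energy at M06-2X/def2-TZVP//B3LYP-D3(BJ)/def2-SVP in the gas phase. The step ends with a reaction energy that comes to -90.7 kcal/mol between the separate, relaxed molecules of the two sides, in electronic energy at M06-2X/def2-TZVP//B3LYP-D3(BJ)/def2-SVP in the gas phase.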